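`[CH:4]#[N+:2][O-:8].CCN(C)[C:7]#[N:9]>>CCN(C)[c:7]1[o:8][n:2][cH:4][n:9]1`

`FC(F)(F)[C:4]#[N+:2][O-:8].CCN(C)[C:7]#[N:9]>>CCN(C)[c:7]1[o:8][n:2][c:4](C(F)(F)F)[n:9]1`

Taken from left to right as drawn, the one reaction is a 1,3-dipolar cycloaddition of a nitrile oxide to a cyano group and so is the other.

One swap separates the two reactions: C4 bears a hydrogen in the hydrogen member and a trifluoromethyl group in the trifluoromethyl member. Left-hand side, each member: two separate molecules. One is the nitrile oxide, a chain C4, N2, O8 with a triple bond C4-N2, a formal plus on N2 and a formal minus on O8. The other, the same in both members, is the cyano compound whose C7 carries a nitrogen with an ethyl and a methyl group; C7 and N9 share a triple bond. Right-hand side, each member: one neutral molecule with a ring of five atoms, running C7, O8, N2, C4, N9 and back to C7. Two bonds are new on the right, C4-N9 and O8-C7, and they close the ring. No atom pair bonded on the left comes apart, but the triple bonds are gone: C4-N2 and N9-C7 are ring bonds on the right. The formal charges are gone too. On both sides the changed group is attached directly to C4, an atom whose bonds change: on the right C4 is a ring atom, bonded to both N2 and N9.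

One definition serves both members: right-hand side less left-hand side, taken between the separate, relaxed molecules of the two sides; lower means more negative or less positive, and a lower member is named only where the two differ by more than 1.0 kcal/mol; what is compared throughout is the electronic reaction energy at B3LYP-D3(BJ)/def2-SVP; the structures of reactants and products were optimised once, in the gas phase, and both media use them.

In the gas phase the hydrogen member shows a reaction energy of -64.7 kcal/mol, the trifluoromethyl member one of -69.2 kcal/mol, so that the trifluoromethyl member lies 4.5 kcal/mol lower.

For the reaction energy in a conductor-like polarizable continuum model of toluene the calculation returns -62.1 kcal/mol for the hydrogen member and -67.5 kcal/mol for the trifluoromethyl member, so that the trifluoromethyl member lies 5.4 kcal/mol lower.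

On paper, the trifluoromethyl member's reaction forwards and the hydrogen member's backwards add up to an exchange, whose energy is the trifluoromethyl member's reaction energy less the hydrogen member's.

Between the gas phase and the conductor-like model of toluene the shifts in reaction energy are +2.6 kcal/mol for the hydrogen member, +1.7 kcal/mol for the trifluoromethyl member; the difference was -4.5 kcal/mol and becomes -5.4 kcal/mol: a change of 0.9 kcal/mol.

For 60 pairs from 45 reactions of the class, by size, reaction energies shift by 1.9 kcal/mol in the median and differences change by 0.4 kcal/mol; eight in ten differences change by no more than 0.6 kcal/mol; of 39 pairs with a lower member in the gas phase, that member is still the lower in the conductor-like model of toluene in 37, the other one in none, and the call is too close in 2; this pair was itself counted.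

If a further pair from the class is to be judged, carry the difference in the gas phase over unchanged; eight times out of ten the difference in the conductor-like model of toluene lies within 0.6 kcal/mol of that; in 37 of the 39 ranked pairs the lower member stays the same; for a single reaction energy the median shift is 1.9 kcal/mol, two times the difference's 0.4 kcal/mol or more; what is measured is the change of medium, not the error of the continuum model.

This pair's own difference changes by 0.9 kcal/mol between the two settings, outside the rule's 0.6 kcal/mol; the ranking is the same both times: the trifluoromethyl member lies lower in the gas phase and in the conductor-like model of toluene.

How often such an estimate holds was counted on some computed cases of the class; for further cases it may hold less often.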